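Look at what sits on or next to the reacting atoms in this step: `O[C@H]1[C@@H]2[N:8]3[C@H:1]1[CH2:6][C@H:9]23>>O[C@H]1[C@@H]([CH:9]=[CH2:6])[N:8]=[CH:1]1`. You see a hydroxyl group on the carbon next to C1, and C6 is a methylene group linking C1 and C9. The steps classed with this one are steps that start from one molecule, taken from two public data sets and computed anew; they share one pattern of bonds with it: a carbon-carbon bond breaks, a carbon-nitrogen bond breaks, a carbon-carbon single bond becomes a double bond and a carbon-nitrogen single bond becomes a double bond. In the steps of one class the same bonds change and the same ones share an atom; the members have at most 9 non-hydrogen atoms.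

What is the reactant, then? It is a cage of five carbons and one nitrogen, with three rings in it. N8 carries no hydrogen and has three ring bonds: to C1, to C9 and to the unlabelled methine carbon. That methine carbon and C9 close a three-membered ring with N8. Where is the hydroxyl carbon? It lies in a four-membered ring with N8, C1 and the same methine carbon. C1 and C9 each bear one hydrogen.

Which bonds change? C6-C1 breaks and C9-N8 breaks. C9-C6 rises to a double bond, and C1-N8 rises to a double bond. What do you have now? The product has two new double bonds, one inside the four-membered ring and one in a vinyl group on the methine carbon beside N8. C1 now bears one hydrogen and the double bond to N8, C9 bears one hydrogen, and C6 bears two.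

Geometries from B3LYP-D3(BJ)/def2-SVP; on them electronic energies in the gas phase, barriers from the minimum at the reactant end of the path. Between M06-2X/def2-TZVP and ωB97M-V/def2-TZVP this step's barrier moves by -2.5 kcal/mol: from 57.7 kcal/mol to 55.2 kcal/mol. Over 87 steps of the class, computed alike, that change has a median of +0.6 kcal/mol; its middle eight tenths run from -0.4 kcal/mol to +1.7 kcal/mol: this step lies under the lower end of that span. Between M06-2X/def2-TZVP and ωB97M-V/def2-TZVP the class moves by +0.6 kcal/mol in the median, less than the scatter around it: what counts on a next step of this class computed alike is the allowance, 1.1 kcal/mol around the barrier at M06-2X/def2-TZVP with the median added: it held in eight of ten or more of these steps. If nothing is added, this step's barrier at M06-2X/def2-TZVP is 2.5 kcal/mol off the one at ωB97M-V/def2-TZVP; the class's median added gives a sum of 58.3 kcal/mol, 3.1 kcal/mol away: outside the allowance; here the barrier at M06-2X/def2-TZVP taken as it is lies nearer than the sum. This step belongs to the 87 steps counted.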